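`CCC(=O)c1cc[c:1]([O:3][C:6](OC)=[S:9])cc1`

C1 is a carbon of a benzene ring, and the ring carries a propanoyl group at the position opposite C1. C1 bears O3, O3 is joined to C6, and C6 carries a methoxy group and a double bond to S9. The step as drawn is `CCC(=O)c1cc[c:1]([O:3][C:6](OC)=[S:9])cc1>>CCC(=O)c1cc[c:1]([S:9][C:6](OC)=[O:3])cc1`.

As drawn, from left to right, this step is a 1,3 shift of an aryl group from oxygen to sulfur in O-aryl thiono compounds.

Reading the two sides against each other, C1-S9 forms and C1-O3 breaks. O3-C6 rises to a double bond, and C6-S9 drops to a single bond. The methoxy group stays on C6, and the propanoyl group stays on the ring.

How high is the saddle point that separates the two structures? The barrier of this one saddle point can be quoted as several numbers, so the question has further parts. Does the height stay put when the kind of energy changes, when the level of theory changes, or when a medium surrounds the molecule?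

Here the level is ωB97M-V/def2-TZVP//B3LYP-D3(BJ)/def2-SVP in the gas phase, energies are told in electronic energy and a barrier is measured from the reactant at its lowest located minimum, save where something else is named. On that footing, the calculation finds a barrier of 42.0 kcal/mol above the reactant at its lowest located minimum, in electronic energy at ωB97M-V/def2-TZVP//B3LYP-D3(BJ)/def2-SVP in the gas phase.

What happens when the bare electronic energy gives way to other kinds of energy? Zero-point energy is the vibrational energy that a molecule retains in its lowest vibrational state. With this term included, the step has a barrier of 40.0 kcal/mol above the reactant at its lowest located minimum, in electronic energy with zero-point energy at ωB97M-V/def2-TZVP//B3LYP-D3(BJ)/def2-SVP in the gas phase.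

Enthalpy is the next kind, and here the step has a barrier of 40.0 kcal/mol above the reactant at its lowest located minimum, in enthalpy at ωB97M-V/def2-TZVP//B3LYP-D3(BJ)/def2-SVP in the gas phase.

Free energy comes after it, with a barrier of 41.2 kcal/mol above the reactant at its lowest located minimum, in free energy (harmonic, 1 atm) at ωB97M-V/def2-TZVP//B3LYP-D3(BJ)/def2-SVP in the gas phase.

And the treatment of the low modes? This version of the free energy yields a barrier of 40.4 kcal/mol above the reactant at its lowest located minimum, in free energy (low modes after Grimme, 1 atm) at ωB97M-V/def2-TZVP//B3LYP-D3(BJ)/def2-SVP in the gas phase.

The standard state remains. The harmonic treatment now yields a barrier of 41.2 kcal/mol above the reactant at its lowest located minimum, in free energy (harmonic, 1 M) at ωB97M-V/def2-TZVP//B3LYP-D3(BJ)/def2-SVP in the gas phase.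

What does a change of level do while the geometries stay as they are? Level after level on the same structures (the saddle point and the minima on both sides, from B3LYP-D3(BJ)/def2-SVP), the barrier in electronic energy above the reactant at its lowest located minimum in the gas phase reads 40.5 kcal/mol at B3LYP-D3(BJ)/def2-SVP, 43.8 kcal/mol at M06-2X/6-311+G(d,p), 40.9 kcal/mol at PBE0-D3(BJ)/def2-SVP, 42.5 kcal/mol at ωB97X-D/def2-TZVP and 42.0 kcal/mol at ωB97M-V/def2-TZVP.

How far does a level stand from the one that produced the geometries? In one comparison, set against B3LYP-D3(BJ)/def2-SVP, M06-2X/6-311+G(d,p)//B3LYP-D3(BJ)/def2-SVP raises the barrier, counted from the reactant at its lowest located minimum, by 3.3 kcal/mol; both barriers are in electronic energy in the gas phase.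

What remains is the medium around the molecule. For one continuum model, the barrier, counted from the reactant at its lowest located minimum, moves by 0.3 kcal/mol on the way from the gas phase into a conductor-like polarizable continuum model of acetonitrile, at B3LYP-D3(BJ)/def2-SVP, in electronic energy: the two values count as about the same. For another, the barrier, counted from the reactant at its lowest located minimum, moves by 0.2 kcal/mol on the way from the gas phase into a conductor-like polarizable continuum model of toluene, at B3LYP-D3(BJ)/def2-SVP, in electronic energy: the two values count as about the same.

Where does the step lead?

The step has a reaction energy of -16.5 kcal/mol between the minima at the two ends of the path, in electronic energy at B3LYP-D3(BJ)/def2-SVP in the gas phase.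

It also has a reaction energy of -18.3 kcal/mol between the minima at the two ends of the path, in electronic energy at ωB97M-V/def2-TZVP//B3LYP-D3(BJ)/def2-SVP in the gas phase.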